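`C[C:2]#[N+:8][O-:3].C[C:5]1=[CH:7]C1`

Two bonds have to be made: C2-C7 forms and O3-C5 forms, while C2-N8 drops to a double bond and C7-C5 drops to a single bond, and no bond breaks in the drawn structures. One reactant is acetonitrile oxide, `C[C:2]#[N+:8][O-:3]`, a chain of C2, N8 and O3 with a methyl group on C2. C2 is triply bonded to N8, which carries a positive formal charge, and O3 carries a negative formal charge. The other reactant is `C[C:5]1=[CH:7]C1`, a three-membered carbocycle in which C5 and C7 share the double bond and a methylene group links them. C5 bears a methyl group and C7 bears a hydrogen. The reacting atoms therefore include two carbons with a methyl group, C2 and C5, and one with a hydrogen, C7, while N8 and O3 carry no substituent. At the transition state these five atoms form a ring of five atoms.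

The product is `C[C:2]1=[N:8][O:3][C@@:5]2(C)C[C@@H:7]12`, a neutral bicycle. Its five-membered ring runs through C2, N8, O3, C5 and C7. Its three-membered ring consists of C5, C7 and the methylene carbon, and the C7-C5 bond belongs to both rings. The methyl group from the nitrile carbon remains on C2, which is doubly bonded to N8, and N8 is singly bonded to O3. C5 is a quaternary carbon bearing O3, its methyl group, the methylene carbon and C7. The methylene group remains the bridge between C5 and C7, and C7 keeps its hydrogen.

A card of this reaction's class is counted over 54 reactions that we have computed ourselves, each with a path that joins its two ends; each is, as drawn, a 1,3-dipolar cycloaddition of a nitrile oxide to an alkene; all of them pair a nitrile oxide with a cyclopropene. A barrier counts from the separated molecules; all energies are electronic, at ωB97M-V/def2-TZVP//B3LYP-D3(BJ)/def2-SVP in the gas phase. Eight of ten barriers of the card lie between 8.6 kcal/mol and 12.7 kcal/mol; the median is 9.7 kcal/mol. How far such an estimate carries, the members show: left out in turn and given the median of the others, they are missed by 1.4 kcal/mol on the mean; for 70% of them the estimate lies within two kcal/mol. For this reaction the estimate, the median of the other members, is 9.7 kcal/mol. Its calculated barrier is 10.6 kcal/mol. That lies inside the span of the card's middle eight tenths. The estimate is 0.9 kcal/mol too low; this miss is about as large as the card's mean error, 1.4 kcal/mol. At the saddle point, C2-C7: between 2.26 Å and 2.31 Å in eight of ten of the card's reactions, 2.28 Å by the card's estimate, 2.27 Å in the calculation; O3-C5: between 2.35 Å and 2.52 Å in eight of ten of the card's reactions, 2.43 Å by the card's estimate, 2.44 Å in the calculation. The saddle point is early, judged by how far the bond changes have come.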